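Which bonds have to be made, and which have to give up order, among the labelled atoms of `CCc1cccc([C:1]#[N+:3][S-:4])c1.CO[CH:2]=[CH2:8]>>CCc1cccc([C:1]2=[N:3][S:4][C@@H:2](OC)[CH2:8]2)c1`? The step drawn here, read from left to right, is a 1,3-dipolar cycloaddition of a nitrile sulfide to an alkene.

Two bonds have to form: C1-C8 and S4-C2. Nothing breaks outright. Two bonds stay between the same atoms and lose order instead: C1-N3 goes from the triple bond drawn in the nitrile sulfide to a double bond, and C8-C2 drops to a single bond.

Take the nitrile sulfide. Its reacting part is a chain of three atoms, C1, N3 and S4. C1 is triple-bonded to N3 and carries a benzene ring, which has an ethyl group meta to C1. N3 bears a formal plus charge. S4 stands at the end of the chain, is joined to N3 alone and bears a formal minus charge.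

The alkene is methyl vinyl ether, and its two alkene carbons are C2 and C8. C2 carries the ether oxygen, with its methyl group, and one hydrogen. C8 is a methylene end with two hydrogens. The pairing as drawn puts the carbon end of the chain, C1, on the methylene end, C8, and the sulfur end, S4, on the oxygen-bearing carbon, C2.

The product holds a new five-membered ring of C1, N3, S4, C2 and C8, and the formal charges are gone. C1 now bears the aryl group and a double bond to N3, while C2 is a stereocentre bearing sulfur, the methoxy group, hydrogen and C8.

Both barriers are electronic energies in the gas phase, counted from the separated molecules, on geometries from B3LYP-D3(BJ)/def2-SVP. The barrier of this step: 4.1 kcal/mol at B3LYP-D3(BJ)/def2-SVP; 6.7 kcal/mol at B3LYP-D3(BJ)/def2-TZVP; the move, +2.6 kcal/mol. Among the 453 steps of its class computed alike the median move is +3.0 kcal/mol; between +2.2 kcal/mol and +4.1 kcal/mol lie eight of ten: this step lies inside that span. Add the class's median to a barrier at B3LYP-D3(BJ)/def2-SVP: in eight of ten or more of these steps the sum lay within 1.1 kcal/mol of the barrier at B3LYP-D3(BJ)/def2-TZVP; on a next step of the class allow for as much. For this step too the sum came within the allowance: 7.1 kcal/mol, 0.4 kcal/mol from its barrier at B3LYP-D3(BJ)/def2-TZVP.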